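`c1cncc(C2(c3cccnc3)C[C:3](=[O+:4][O-:5])C2)c1`

The bonds to make and change in this reaction are C3-O5 and C3-O4: `c1cncc(C2(c3cccnc3)C[C:3](=[O+:4][O-:5])C2)c1>>c1cncc(C2(c3cccnc3)C[C:3]3(C2)[O:5][O:4]3)c1`. As drawn, from left to right, this step is a closure of a carbonyl oxide to a dioxirane. The reactant is built on a four-membered carbon ring. C3 is one corner of that ring, flanked by two methylene groups, and it bears no hydrogen. The ring carbon across from C3 carries two pyridine rings, each attached through a carbon meta to its nitrogen. Outside the ring, C3 has a double bond to O4, and O4 has a single bond to the terminal oxygen, O5. The drawing puts a formal positive charge on O4 and a formal negative charge on O5, so the three atoms C3, O4 and O5 form a chain with separated charges. O5 starts with one bond and has to reach C3, the atom at the far end of that chain. C3-O5 is the new bond, and C3-O4 drops to a single bond. The product has a new three-membered ring of C3, O4 and O5, a dioxirane joined to the carbon ring in spiro fashion at C3. C3 now bears two oxygens and two methylene groups, each oxygen has two single bonds, and the formal charges are gone. Both barriers start from the reactant at its lowest located minimum; B3LYP-D3(BJ)/def2-SVP, gas phase, is the level of geometries, harmonic frequencies and energies alike; in this class one molecule passes through the saddle point. Zero-point energy is what a molecule's vibrations keep at absolute zero; a barrier takes in its change from starting point to saddle point. For this step the calculation gives 19.6 kcal/mol in electronic energy and 18.7 kcal/mol with zero-point energy: its correction is -0.9 kcal/mol. 32 steps counted for the class: a median correction of -0.9 kcal/mol, four in five between -1.4 kcal/mol and -0.7 kcal/mol; this step's correction lies inside that range. With 0.9 kcal/mol taken off, the electronic barrier met the barrier with zero-point energy within 0.5 kcal/mol in at least four of five counted steps; the same serves for a further step of the class. 19.6 kcal/mol less 0.9 kcal/mol leaves 18.7 kcal/mol; computed: 18.7 kcal/mol; the gap, 0.0 kcal/mol, lies inside the margin.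

How often such an estimate holds was counted on some computed cases of the class; for further cases it may hold less often.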